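Read across `CC(C)Cc1cc[c:4]([C:8](=O)[N:6]=[N+:1]=[N-:7])cc1>>CC(C)Cc1cc[c:4]([N:6]=[C:8]=O)cc1.[N:1]#[N:7]`, the bonds to be made and broken are these: C4-N6 forms, C4-C8 breaks and N6-N1 breaks.

Which atoms carry these labels? C4 is the ring carbon that bears the carbonyl group, para to the isobutyl group. C8 is the carbonyl carbon, and it keeps its oxygen on both sides of the arrow. N6 is the azide nitrogen bound to C8, N1 is the central azide nitrogen with the formal positive charge, and N7 is the terminal one with the formal negative charge.

What becomes of the bonds that neither form nor break? C8-N6 is drawn as a single bond on the left and rises to a double bond on the right. N1-N7 is drawn as a double bond on the left and rises to a triple bond on the right. On the right, C8 therefore bears two double bonds, one to N6 and one to its oxygen.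

Where does the ring end up? The C4-C8 bond is lost and C4 is bound to N6 on the right, so the ring's link to the side chain now runs through nitrogen. The ring and the isobutyl group are otherwise drawn unchanged.

What leaves, and what stays? N1 and N7 depart as dinitrogen, `N#N`, and the isocyanate `CC(C)Cc1ccc(N=C=O)cc1` stays behind. The arrow joins one reactant to two products in a single step.

How high is the saddle point of that step?

Energies are electronic, at B3LYP-D3(BJ)/def2-SVP; the barrier is counted from the minimum at the reactant end of the path; each number in a solvent rests on single points at the gas-phase geometries and is set against the gas phase; 0.5 kcal/mol or less counts as about the same. The calculation finds a barrier of 41.0 kcal/mol in the gas phase. In the conductor-like model acetonitrile lowers the barrier by 2.5 kcal/mol and toluene lowers it by 1.4 kcal/mol. In SMD acetonitrile lowers the barrier by 2.0 kcal/mol and toluene lowers it by 0.8 kcal/mol. Between the conductor-like model and SMD the barrier differs most for toluene: by 0.6 kcal/mol, SMD's being the higher.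

Charges are IAO charges. The labelled atoms are the ring carbon C4, the carbonyl carbon C8 and the three azide nitrogens N6, N1 and N7; at them C4-N6 forms, C4-C8 and N6-N1 break, C8-N6 rises to a double bond and N1-N7 rises to a triple bond. Signs aside, the labelled atoms bear 0.40 e less charge at the transition state than at the reactant end of the path. Of every 100 steps computed alike whose labelled atoms bear over 0.10 e less charge, signs aside, at the transition state, acetonitrile in the conductor-like model lowers the barrier in 31, leaves it about the same in 35 and raises it in 34: this step is one of the 31 with the lower barrier; in SMD acetonitrile lowers this step's barrier. With the geometries unchanged, a better level, ωB97M-V/def2-TZVP, gives this step a gas-phase barrier of 32.0 kcal/mol.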